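`C/[N:9]=[C:5](\C)N[C:1](N)=[CH2:8]`

One bond has to be made in this step: C8-N9 forms, joining the terminal methylene carbon C8 to the imine nitrogen N9. Nothing is broken outright as the structures are drawn. In the reactant `C/[N:9]=[C:5](\C)N[C:1](N)=[CH2:8]`, N9 carries a methyl group and is doubly bonded to C5, which bears a further methyl group and is linked through an amine nitrogen to C1. C1 in turn carries an amino group and the double bond to C8. The chain from N9 through C5, the bridging nitrogen and C1 to C8 counts five atoms, so the new bond closes a ring. At the saddle point the reacting atoms form a ring of five atoms. In the product `C[N:9]1[CH2:8][C:1](N)=[NH+][C-:5]1C`, C1-C8 drops to a single bond and C5-N9 drops to a single bond; C5 is drawn with a negative formal charge and the bridging nitrogen, now doubly bonded to C1, with a positive one. A neutral open chain has thus become a ring with separated formal charges.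

How high does the saddle point of this closure lie, and how does the product compare in energy with the open chain? And how much does either number depend on the level chosen for the energy? The convention has to be fixed at this point: the level is B3LYP-D3(BJ)/def2-SVP in the gas phase and the energies are given in electronic energy, unless something else is named; a barrier is counted from the minimum at the reactant end of the path.

For the height of the saddle point, the calculation gives the following: keeping the structures of the saddle point and of the minima on both sides as B3LYP-D3(BJ)/def2-SVP gave them, the barrier in electronic energy above the minimum at the reactant end of the path in the gas phase is 48.4 kcal/mol at B3LYP-D3(BJ)/def2-SVP, 49.0 kcal/mol at B3LYP/def2-SVP, 50.8 kcal/mol at M06-2X/def2-TZVP and 49.5 kcal/mol at ωB97M-V/def2-TZVP.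

The reaction energies are taken in the same sequence of levels. At the geometry's own level the calculation gives a reaction energy in electronic energy between the minima at the two ends of the path at B3LYP-D3(BJ)/def2-SVP in the gas phase that comes to 34.5 kcal/mol. Next comes a reaction energy in electronic energy between the minima at the two ends of the path at B3LYP/def2-SVP//B3LYP-D3(BJ)/def2-SVP in the gas phase that comes to 35.1 kcal/mol. The third level yields a reaction energy in electronic energy between the minima at the two ends of the path at M06-2X/def2-TZVP//B3LYP-D3(BJ)/def2-SVP in the gas phase that comes to 37.8 kcal/mol. The fourth yields a reaction energy in electronic energy between the minima at the two ends of the path at ωB97M-V/def2-TZVP//B3LYP-D3(BJ)/def2-SVP in the gas phase that comes to 37.7 kcal/mol.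

What remains is the movement of the barrier against the geometry's own level, one level at a time. In electronic energy in the gas phase, the change from B3LYP-D3(BJ)/def2-SVP to B3LYP/def2-SVP//B3LYP-D3(BJ)/def2-SVP moves the barrier, counted from the minimum at the reactant end of the path, by 0.6 kcal/mol, which counts as about the same. In electronic energy in the gas phase, the change from B3LYP-D3(BJ)/def2-SVP to M06-2X/def2-TZVP//B3LYP-D3(BJ)/def2-SVP raises the barrier, counted from the minimum at the reactant end of the path, by 2.4 kcal/mol. In electronic energy in the gas phase, the change from B3LYP-D3(BJ)/def2-SVP to ωB97M-V/def2-TZVP//B3LYP-D3(BJ)/def2-SVP raises the barrier, counted from the minimum at the reactant end of the path, by 1.1 kcal/mol.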